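The forecaster could see the drawn structures and the bonds that change, and it could see no number from the calculation. The step as drawn is `FC(F)(F)[C:5]1=[C:2](c2ccccc2)[CH2:9][N:8]=[N:7][CH2:4]1>>FC(F)(F)[C:5]([C:2](c1ccccc1)=[CH2:9])=[CH2:4].[N:8]#[N:7]`.

The step drawn here, read from left to right, is a retro-Diels-Alder loss of dinitrogen from a 3,6-dihydropyridazine to a diene.

The ring of `FC(F)(F)[C:5]1=[C:2](c2ccccc2)[CH2:9][N:8]=[N:7][CH2:4]1` has six members. Its atoms run from C5 to C2, then C9, N8, N7 and C4, and back to C5. C5 and C2 carry the ring double bond, and N7 and N8 share the other one. C9 and C4 are methylene carbons, each bonded to one nitrogen. The phenyl group stands on C2 and the trifluoromethyl group on C5. C9-N8 and C4-N7 break. The nitrogen pair leaves as `N#N`, and the carbon chain remains as `[CH2:9]=[C:2]([C:5](=[CH2:4])C(F)(F)F)c1ccccc1`, with methylene ends at C9 and C4.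

What should the transition state look like? The forecaster reasoned that dinitrogen is an exceptionally stable fragment and that the new diene is conjugated. It concluded that the step should be strongly exothermic. The forecaster argued that such a fragmentation should have an early transition state. The forecaster pictured breaking bonds only modestly stretched and an azo unit that had only begun to contract.

Which carbon-nitrogen bond should stretch further? The forecaster reasoned, mistakenly, that the phenyl group on C2 could delocalize the allylic character developing on the side of C9; C2 is the middle carbon of that allyl unit, and a charge or radical does not spread into a group there. It thought that the trifluoromethyl group on C5 would offer no such help and, mistakenly, that the group would slightly resist electron density building on C4; as an electron acceptor, trifluoromethyl stabilizes nearby electron density. The forecaster concluded that C9-N8 should stretch further than C4-N7.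

How high should the barrier be? The forecaster assumed that rings of this kind should lose dinitrogen easily, near or somewhat above room temperature. It thought that the phenyl conjugation should lower the barrier a little. It judged that the trifluoromethyl group should have a small opposing effect. The forecaster then guessed one figure for the barrier in electronic energy.

How long are the two breaking bonds in the calculation? The path starts from C9-N8 at 1.50 Å at the reactant end of the path and C4-N7 at 1.51 Å. The stretch then brings C9-N8 at 1.84 Å at the transition state; the forecast of 2.25 Å for C9-N8 is 0.41 Å longer than the calculated value. The other carbon-nitrogen bond comes in with C4-N7 at 1.84 Å; the forecast of 2.05 Å for C4-N7 is 0.21 Å longer than the calculated value.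

How far have these bonds come at the saddle point? The charges are IAO charges and the bond orders are of Wiberg's kind, in the IAO basis, at B3LYP-D3(BJ)/def2-SVP. The optimised structure has a C9-N8 bond order of 0.57 at the transition state and a C4-N7 bond order of 0.57. The two breaking bonds have made 40% of their change in bond order on average. The blind forecast that the transition state would be early does not hold: the transition state is central.

What happens in the rest of the ring at that point? The calculation assigns a C9-C2 bond order of 1.28 at the transition state, a C5-C4 bond order of 1.29 and a C2-C5 bond order of 1.46. The nitrogen pair shows an N7-N8 bond order of 2.37.

And the course of the path? The path runs in one stage, and along the path C9-N8 and C4-N7 change together.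

How high is the climb? What follows is electronic energy at M06-2X/def2-TZVP on geometries from B3LYP-D3(BJ)/def2-SVP in the gas phase wherever nothing else is named, with each barrier counted from the reactant at its lowest located minimum. From one side of the step to the other, the calculation arrives at a reaction energy of -37.2 kcal/mol in electronic energy between the separate, relaxed molecules of the two sides at M06-2X/def2-TZVP//B3LYP-D3(BJ)/def2-SVP in the gas phase. The climb itself comes out as a barrier of 12.2 kcal/mol in electronic energy above the reactant at its lowest located minimum at M06-2X/def2-TZVP//B3LYP-D3(BJ)/def2-SVP in the gas phase. The blind forecast of 27.0 kcal/mol for the barrier in electronic energy above the reactant at its lowest located minimum at M06-2X/def2-TZVP//B3LYP-D3(BJ)/def2-SVP in the gas phase lies 14.8 kcal/mol over the calculated value.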